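What does this step do to its atoms, and what can be said about its barrier?

Let us start from the drawing: `C[Se@@:7]([CH2:2][C:8]([N+](=O)[O-])=[CH2:6])=[O:5]>>C[Se:7][O:5][CH2:6][C:8]([N+](=O)[O-])=[CH2:2]`. As drawn, from left to right, this step is a [2,3]-sigmatropic rearrangement of an allylic sulfoxide or selenoxide (the Mislow-Evans type).

Look at the reacting atoms of the reactant. Selenium Se7 carries a methyl group, a double bond to oxygen O5 and a single bond to the methylene carbon C2. C2 is joined to C8, and C8 bears a nitro group and a double bond to the methylene end C6. In the product, O5 links Se7 to C6. The C6-O5 bond forms and the C2-Se7 bond breaks. C8-C2 rises to a double bond, C6-C8 drops to a single bond, and Se7-O5 drops to a single bond, which leaves C2 as the methylene end of the new alkene. Se7, a stereocentre as drawn in the reactant, carries two bonds in the product.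

Every structure stays as optimised in the gas phase; a solvent model changes the energy alone; every barrier is taken from the reactant at its lowest located minimum; barriers are told in electronic energy, at B3LYP-D3(BJ)/def2-SVP. From the gas phase to a conductor-like polarizable continuum model of toluene this step's barrier goes from 6.0 kcal/mol to 6.3 kcal/mol; that makes a shift of +0.3 kcal/mol. In the class as counted, 157 steps, the barrier shifts by a median of +1.5 kcal/mol, in eight of ten steps by +1.0 kcal/mol to +1.8 kcal/mol; this step belongs to those counted and lies below that span. When a further step of the class is taken up, add 1.5 kcal/mol to its barrier in the gas phase to estimate the one in the conductor-like model of toluene, the margin being 0.5 kcal/mol (so far does the span reach from its median); no error of a continuum model is in that margin, only the spread of the shift. Carried out on this step, the rule gives 6.0 kcal/mol plus 1.5 kcal/mol, that is 7.5 kcal/mol, and the calculation in the conductor-like model of toluene has 6.3 kcal/mol, so that 1.2 kcal/mol lies between the two, outside the margin; had nothing been added, only 0.3 kcal/mol would lie between the two: this step is served better without the rule.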